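`C=[CH:8][O:7][CH2:6][O:4]CN`

In the reactant, the vinyl carbon C8 carries the oxygen O7, and O7 links C8 to the methylene carbon C6. C6 bears a second oxygen, O4, and O4 in turn carries the aminomethyl group. The reaction as drawn is `C=[CH:8][O:7][CH2:6][O:4]CN>>[O:7]=[CH2:6].C=[CH:8][O:4]CN`. On the product side stand `[CH2:6]=[O:7]`, in which C6 and O7 remain joined, and `C=[CH:8][O:4]CN`, in which O4 is bonded to C8. Read as connections, the drawing demands that the new bond C8-O4 forms while C8-O7 breaks and C6-O4 breaks, and C6-O7 rises to a double bond. At the transition state the reacting atoms form a ring of four atoms. The drawing itself leaves open how these changes are spaced along the path.

From the structures alone, a forecaster would start from that ring. The forecaster reasoned that such a ring would force poor orbital overlap. It argued that neither the aminomethyl group nor the vinyl group would remove that penalty. It reasoned, mistakenly, that two oxygens on C6 would make C6-O4 the weakest bond of the reactant; C6-O7, whose cleavage leaves a resonance-stabilised vinyloxy fragment, is weaker. The lone pair of O7 was expected to assist the loss of O4 by pushing into the emerging carbonyl. C6-O4 should accordingly lengthen before O4 reached C8. The forecaster expected C8-O7 to give way only after that. The saddle point was expected to lie near the middle of the path. A distinct second phase should then come on the descent, in which C8-O7 would finally break. A figure for the barrier was guessed as well.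

The calculation can now be followed from the reactant end, and two conventions apply to everything that comes next. Unless something else is named, an energy here is an electronic energy at B3LYP-D3(BJ)/def2-SVP in the gas phase, and a barrier is counted from the minimum at the reactant end of the path. Bond orders are Wiberg bond orders in the IAO basis and charges are IAO charges. Each point taken up on the path comes with an energy, three bond lengths and their bond orders, and that is the evidence available for the sequence of events.

Three bonds are the ones to watch along the path, those at C8 and the one between C6 and O4: at 2% of the stretch of the path in which the bonds change the electronic energy at B3LYP-D3(BJ)/def2-SVP in the gas phase is 28.7 kcal/mol above the minimum at the reactant end of the path, with C8-O4 at 2.09 Å (bond order 0.07), C8-O7 at 1.44 Å (0.96), C6-O4 at 1.39 Å (0.98).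

Where on this stretch does the saddle point lie? The transition state comes at 45% of the stretch of the path in which the bonds change. For its location, the blind forecast that the transition state would be central holds: judged by how far the bond changes have come, the transition state is central.

How high does the saddle stand, and does the height depend on the functional and basis used for the energy? The transition state carries a barrier in electronic energy above the minimum at the reactant end of the path at B3LYP-D3(BJ)/def2-SVP in the gas phase that comes to 72.5 kcal/mol. Beside it stands a barrier in electronic energy above the minimum at the reactant end of the path at ωB97M-V/def2-TZVP//B3LYP-D3(BJ)/def2-SVP in the gas phase that comes to 72.2 kcal/mol. The blind forecast of 48.0 kcal/mol for the barrier in electronic energy above the minimum at the reactant end of the path at B3LYP-D3(BJ)/def2-SVP in the gas phase was 24.5 kcal/mol too low.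

The question of spacing comes next, first for the two bonds at C8 and then for the bond between C6 and O4. The discussion stays with what the calculation resolves. C8-O4 is half changed at 41% of the stretch of the path in which the bonds change, C8-O7 is half changed at 40% of that stretch, and C6-O4 is half changed at 60% of that stretch. On this measure, the guess that C8-O7 would give way only after C6-O4 does not hold. Along the path C8-O7 and C8-O4 change together. The sequence at O4 is a separate matter: the blind forecast that C6-O4 would change before C8-O4 along the path is one that the numbers lean against, as they put C8-O4 ahead, though not by enough on every measure for a firm call. The forecast that the path would run in two stages does not hold: the path has a single stage.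

The next place to look is the far side of the saddle, at the distances from O4 to C8 and from O7 to C8, with the bond between C6 and O4 beside them. At 51% of the stretch of the path in which the bonds change the electronic energy at B3LYP-D3(BJ)/def2-SVP in the gas phase is 70.9 kcal/mol above the minimum at the reactant end of the path, with C8-O4 at 1.60 Å (bond order 0.72), C8-O7 at 1.91 Å (0.32), C6-O4 at 1.58 Å (0.66).

The point at 51% of that stretch is not the path's end: its energy stands 58.6 kcal/mol above the minimum at the product end of the path. The step carries a 12.3 kcal/mol reaction energy in electronic energy between the minima at the two ends of the path at B3LYP-D3(BJ)/def2-SVP in the gas phase.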